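The diene `Cl[C:8]1=[CH:3]C[CH:9]=[CH:7]1` and the dienophile `O=C(C(F)(F)F)[CH:4]=[CH2:2]` are the starting structures of all four paths, and the paths differ in how these two molecules are joined. The diene is a ring of five carbons. Its reacting ends are C3, bonded to the chlorine-bearing C8, and C9, bonded to C7 and to the ring methylene. The dienophile offers C4, which carries the carbonyl group with its trifluoromethyl group, and the methylene end C2. Two bonds form on every path, and the reacting atoms form a ring of six atoms at each transition state.

The ends can meet in two pairings. In the meta pairing, C3-C4 forms and C9-C2 forms, here in its exo form: `Cl[C:8]1=[CH:3]C[CH:9]=[CH:7]1.O=C(C(F)(F)F)[CH:4]=[CH2:2]>>O=C(C(F)(F)F)[C@H:4]1[C@H:3]2C[C@H:9]([CH:7]=[C:8]2Cl)[CH2:2]1`. In the para pairing, C3-C2 forms and C9-C4 forms, again in its exo form: `Cl[C:8]1=[CH:3]C[CH:9]=[CH:7]1.O=C(C(F)(F)F)[CH:4]=[CH2:2]>>O=C(C(F)(F)F)[C@@H:4]1[C@@H:9]2C[C@@H:3]([C:8](Cl)=[CH:7]2)[CH2:2]1`. Each pairing goes by an exo and an endo path, and the four paths end in four products: `O=C([C@@H:4]1[CH2:2][C@H:9]2[CH:7]=[C:8](Cl)[C@@H:3]1C2)C(F)(F)F`, `O=C([C@@H:4]1[CH2:2][C@@H:9]2[CH:7]=[C:8](Cl)[C@H:3]1C2)C(F)(F)F`, `O=C([C@H:4]1[CH2:2][C@H:3]2C[C@@H:9]1[CH:7]=[C:8]2Cl)C(F)(F)F` and `O=C([C@@H:4]1[CH2:2][C@H:3]2C[C@@H:9]1[CH:7]=[C:8]2Cl)C(F)(F)F`. On all of them C8-C7 rises to a double bond, and C3-C8, C7-C9 and the dienophile's old double bond each drop to a single bond.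

Three questions are open. How high is each barrier? Do the exo and endo paths of one pairing stand apart? Which of the two new bonds has come further at each transition state?

For the progress of the new bonds, the bond orders are of Wiberg's kind, in the IAO basis, at B3LYP-D3(BJ)/def2-SVP. For the energies, barriers are counted from the separated molecules; unless something else is named they are given in electronic energy, in the gas phase, at ωB97M-V/def2-TZVP//B3LYP-D3(BJ)/def2-SVP.

Start with the exo meta path, where C3 meets C4 and C9 meets C2. The optimised saddle point has lengths of 2.46 Å for C3-C4 and 2.07 Å for C9-C2 at the transition state of the exo meta path. C3-C4 has covered 26% of the way to its product bond order, and C9-C2 has covered 47% of the way to its product bond order. The calculation finds a 9.8 kcal/mol barrier in electronic energy above the separated molecules at ωB97M-V/def2-TZVP//B3LYP-D3(BJ)/def2-SVP in the gas phase on the exo meta path.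

The endo meta path makes the same two bonds. Its saddle point has lengths of 2.61 Å for C3-C4 and 2.01 Å for C9-C2 at the transition state of the endo meta path. C3-C4 has covered 20% of the way to its product bond order, and C9-C2 has covered 49% of the way to its product bond order. Next comes a 9.0 kcal/mol barrier in electronic energy above the separated molecules at ωB97M-V/def2-TZVP//B3LYP-D3(BJ)/def2-SVP in the gas phase on the endo meta path.

The para paths swap the partners: C3 meets C2 and C9 meets C4. The exo para saddle point has lengths of 2.03 Å for C3-C2 and 2.64 Å for C9-C4 at the transition state of the exo para path. C3-C2 has covered 49% of the way to its product bond order, and C9-C4 has covered 20% of the way to its product bond order. The energy of this saddle point is an 8.3 kcal/mol barrier in electronic energy above the separated molecules at ωB97M-V/def2-TZVP//B3LYP-D3(BJ)/def2-SVP in the gas phase on the exo para path.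

The endo para saddle point has lengths of 2.03 Å for C3-C2 and 2.70 Å for C9-C4 at the transition state of the endo para path. C3-C2 has covered 47% of the way to its product bond order, and C9-C4 has covered 16% of the way to its product bond order. Here the computed profile has a 7.4 kcal/mol barrier in electronic energy above the separated molecules at ωB97M-V/def2-TZVP//B3LYP-D3(BJ)/def2-SVP in the gas phase on the endo para path.

How do the two para paths stand against each other? The endo para path and the exo para path lie too close to name a winner. In numbers, the barrier in electronic energy above the separated molecules at ωB97M-V/def2-TZVP//B3LYP-D3(BJ)/def2-SVP in the gas phase of the exo para path and that of the endo para path lie 0.9 kcal/mol apart, which counts as about the same. Two further comparisons cross the pairings. The barrier in electronic energy above the separated molecules at ωB97M-V/def2-TZVP//B3LYP-D3(BJ)/def2-SVP in the gas phase on the exo para path, 8.3 kcal/mol, and that on the endo meta path, 9.0 kcal/mol, are about the same. The barrier in electronic energy above the separated molecules at ωB97M-V/def2-TZVP//B3LYP-D3(BJ)/def2-SVP in the gas phase on the exo meta path, 9.8 kcal/mol, is higher than that on the endo para path, 7.4 kcal/mol.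

Now the new bonds, pairing by pairing. In the meta pairing, C2 bonds to C9. At the transition state of the exo meta path, C3-C4 is less advanced than C9-C2, and at the transition state of the endo meta path, C9-C2 is further along than C3-C4. In the para pairing, C2 bonds to C3. C3-C2 is further along than C9-C4 at the transition state of the exo para path, and at the transition state of the endo para path, C3-C2 is further along than C9-C4. As for the place of these saddle points along the way, the transition state is early in all four paths.

And the products, measured against the starting molecules? In rising order of the reaction energy in electronic energy between the separate, relaxed molecules of the two sides at ωB97M-V/def2-TZVP//B3LYP-D3(BJ)/def2-SVP in the gas phase: the exo para path, -32.0 kcal/mol, and the endo para path, -31.8 kcal/mol, and the exo meta path, -31.7 kcal/mol, and the endo meta path, -31.5 kcal/mol, about the same.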